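`COC(=O)[C@H]1[C@H](C(C)=O)[C@H:4]2[CH:9]=[N:7][C@@H:5]1[N:6]=[N:2]2`

A: Start with the bicyclic reactant as drawn. C4 carries N2 and C9, and it stands next to the ring carbon bearing the acetyl group. C5 carries N6 and N7, and it stands next to the ring carbon bearing the ester group. A double bond joins N2 and N6 in one bridge, and a double bond joins C9 and N7 in the other. The reaction as drawn is `COC(=O)[C@H]1[C@H](C(C)=O)[C@H:4]2[CH:9]=[N:7][C@@H:5]1[N:6]=[N:2]2>>COC(=O)[C@H]1[C@H](C(C)=O)[CH:4]=[CH:9][N:7]=[CH:5]1.[N:2]#[N:6]`.

B: Which bonds change?

A: C4-N2 and N6-C5 break, and N2 and N6 leave as dinitrogen. In the ring that remains, C4-C9 rises to a double bond, C5-N7 rises to a double bond, and N7-C9 drops to a single bond.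

B: The step drawn here, read from left to right, is a retro-Diels-Alder loss of dinitrogen from the bicyclic adduct of an azine and an alkene.

B: What would one expect from the structures alone?

A: The forecaster expected both bridge bonds to break in one stage, through one transition state and with no intermediate. The forecaster reasoned that the lone pair on N7 would feed C5 as N6-C5 stretched, which is probably mistaken, since this imine lone pair lies in the plane of its own bridge and is poorly aligned with the breaking bond. On that premise, N6-C5 should be the weaker bond and the first to yield, with C4-N2 expected to lag.

B: And the place of the transition state?

A: The forecaster argued that the triple bond of dinitrogen would make the step strongly downhill. It concluded that the transition state should not come late. The forecaster thought that both bonds would stretch at once and that the new conjugation would be only partly developed, so the transition state should sit in the middle of the path. The forecaster assumed that the ester and acetyl groups would withdraw electrons from the ring and raise the barrier.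

B: Then on to the path. What do the numbers mean?

A: By bond order is meant the Wiberg bond order in the IAO basis, by charge the IAO charge. Unless the sentence names something else, read every energy as electronic energy at B3LYP-D3(BJ)/def2-SVP in the gas phase and every barrier as measured from the minimum at the reactant end of the path.

B: Where do C4-N2 and N6-C5 stand near the start of the stretch?

A: At 2% of the stretch of the path in which the bonds change, the electronic energy at B3LYP-D3(BJ)/def2-SVP in the gas phase is 1.6 kcal/mol above the minimum at the reactant end of the path, with C4-N2 at 1.59 Å (bond order 0.86), N6-C5 at 1.56 Å (0.88).

B: Where does the transition state lie?

A: The transition state lies at 26% of the stretch of the path in which the bonds change. On its position, the blind forecast that the transition state would be central does not hold: the two breaking bonds have made 38% of their change in bond order at the transition state, on average: by that measure (under 40% early, over 60% late) it is early; where it lies on the way, in per cent of the stretch, is another measure.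

B: How high is it?

A: The calculation gives a barrier of 10.9 kcal/mol at ωB97M-V/def2-TZVP//B3LYP-D3(BJ)/def2-SVP in the gas phase, in electronic energy, above the minimum at the reactant end of the path. Beside it stands a barrier of 7.4 kcal/mol at B3LYP-D3(BJ)/def2-SVP in the gas phase, in electronic energy, above the minimum at the reactant end of the path. The blind forecast of 32.0 kcal/mol for the barrier in electronic energy above the minimum at the reactant end of the path at B3LYP-D3(BJ)/def2-SVP in the gas phase came out 24.6 kcal/mol too high.

B: And the shape of the path?

A: The blind forecast that the path would run in one stage holds: the path runs in one stage.

B: Do C4-N2 and N6-C5 change together or one after the other?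

A: C4-N2 is half changed at 32% of the stretch of the path in which the bonds change, and N6-C5 is half changed at 36% of that stretch. The blind forecast that N6-C5 would change before C4-N2 along the path stays open: the calculation does not settle it.

B: Where do C4-N2 and N6-C5 stand further along the stretch?

A: At 75% of the stretch of the path in which the bonds change, the electronic energy at B3LYP-D3(BJ)/def2-SVP in the gas phase is 13.4 kcal/mol below the minimum at the reactant end of the path, with C4-N2 at 2.36 Å (bond order 0.10), N6-C5 at 2.26 Å (0.11). The path goes on beyond the point at 75% of that stretch: the energy there is still 20.4 kcal/mol above the minimum at the product end of the path. The step as drawn has a reaction energy of -33.8 kcal/mol at B3LYP-D3(BJ)/def2-SVP in the gas phase, in electronic energy, between the minima at the two ends of the path.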